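The forecaster could see the structures, the bonds that change, the level of theory and the medium, and it could see no number from the calculation. No energy, length, bond order or charge was open to it. The step as drawn is `CO[C:5](/[CH:6]=[CH:1]\[CH:10]=[CH:2]/[CH3:8])=[CH:9]\OC>>CO/[C:5](=[CH:6]/[CH:1]=[CH:10]\[CH:2]=[CH2:8])[CH2:9]OC`.

The step drawn here, read from left to right, is a [1,7]-sigmatropic hydrogen shift.

In the reactant, C8 is a methyl carbon bonded to C2. The chain runs from C2 through C10, C1, C6 and C5 to C9, and C5 and C9 each bear a methoxy group. H8 leaves C8 and ends on C9: H8-C8 breaks and H8-C9 forms. In the drawing, C2-C10, C1-C6 and C5-C9 drop to single bonds, while C8-C2, C10-C1 and C6-C5 rise to double bonds.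

The forecaster reasoned that H8 would have to travel the whole length of this chain. It thought the chain would need to coil into a helix for that passage. It argued that the coiling would cost energy on top of the bond reorganisation, and that this cost would count in a barrier taken from the lowest form of the reactant. It reasoned that the methoxy group on C5 would stabilise the delocalised transition state somewhat. The forecaster judged the two sides of the step to be roughly balanced in energy. It reasoned that the product would trade one enol ether for an ordinary ether and would keep a conjugated triene. From that balance a central transition state was expected, with H8-C8 and H8-C9 close to equal in length and H8-C9 marginally the longer.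

Now the calculation, beginning with the energies: barriers are counted from the reactant at its lowest located minimum; unless something else is named they are given in electronic energy, in the gas phase, at ωB97M-V/def2-TZVP//B3LYP-D3(BJ)/def2-SVP. Between the two sides of the step it places a reaction energy of -1.9 kcal/mol in electronic energy between the separate, relaxed molecules of the two sides at ωB97M-V/def2-TZVP//B3LYP-D3(BJ)/def2-SVP in the gas phase. For the climb to the transition state it gives a barrier of 29.6 kcal/mol in electronic energy above the reactant at its lowest located minimum at ωB97M-V/def2-TZVP//B3LYP-D3(BJ)/def2-SVP in the gas phase. The blind forecast of 24.0 kcal/mol for the barrier in electronic energy above the reactant at its lowest located minimum at ωB97M-V/def2-TZVP//B3LYP-D3(BJ)/def2-SVP in the gas phase was 5.6 kcal/mol too low.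

The geometry comes next, along the path of the hydrogen. The bond being given up starts as H8-C8 at 1.11 Å at the reactant end of the path. In the optimised saddle point the same bond stands as H8-C8 at 1.37 Å at the transition state. The forecast of 1.40 Å for H8-C8 was 0.03 Å too long, which counts as a hit. On the receiving side, the new bond ends as H8-C9 at 1.11 Å at the product end of the path. The optimised saddle point has H8-C9 at 1.39 Å at the transition state. The forecast of 1.43 Å for H8-C9 was 0.04 Å too long, which counts as a hit. H8-C9 at the transition state, 1.39 Å, and H8-C8, 1.37 Å, are about the same.

What remains is the electronic side of the same structure, and here the charges are IAO charges and the bond orders are of Wiberg's kind, in the IAO basis, at B3LYP-D3(BJ)/def2-SVP. The migrating atom carries a charge of 0.14 e on H8 at the reactant end of the path and a charge of 0.14 e on H8 at the transition state. The carbon it leaves carries a charge of -0.38 e on C8 at the reactant end of the path and a charge of -0.35 e on C8 at the transition state. The carbon that receives it carries a charge of 0.04 e on C9 at the reactant end of the path and a charge of -0.01 e on C9 at the transition state.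

At the saddle point the two bonds to the hydrogen appear as H8-C8 with a bond order of 0.46 and H8-C9 with a bond order of 0.44. Along the chain, the saddle point has C8-C2 with a bond order of 1.36, C10-C1 with a bond order of 1.41 and C6-C5 with a bond order of 1.39. The alternating links of the chain show C2-C10 with a bond order of 1.45, C1-C6 with a bond order of 1.41 and C5-C9 with a bond order of 1.23. Along the path the bonds change in one stage. H8-C8 has made 51% of its change in bond order at the transition state, and H8-C9 has made 48% of its change in bond order. The two forming and breaking bonds have made 49% of their change in bond order on average, with a synchronicity of 0.97 at the transition state. The blind forecast that the transition state would be central holds: the transition state is central.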